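What can be read off the drawings before any number is asked for? The reactant is `C[C:2](=O)[C:4](C)(C)O[C:1](N)=[O:9]`. C4 is a quaternary carbon carrying two methyl groups, the acetyl carbon C2 and an oxygen that links it to C1. C1 is the carbon of a carbamate group: it holds an amino group, the bridging oxygen and the doubly bonded O9. C2 carries a methyl group and its own carbonyl oxygen. The product is `C[C:2](=O)[O:9][C:1]1(N)O[C:4]1(C)C`. In it C2 is attached to O9 and is part of an acetate group, while C1, C4 and the bridging oxygen make a ring of three atoms.

Which bonds have to change for that? C4-C2 breaks. C2-O9 forms. C4-C1 forms. C1-O9 drops to a single bond. The reacting atoms C1, C4, C2 and O9 make a ring of four atoms at the transition state.

What would one expect from these drawings alone? The forecaster reasoned that the ketone carbon is the only strongly electrophilic site at the outset, so that O9 should attack it at the start. It reasoned that the bond from the acetyl carbon to the quaternary carbon could lengthen only once that contact was largely in place. The forecaster thought the carbamate carbon a weak electrophile because the amino group feeds electron density into it, so the ring closure was expected to come at the end. The cleavage at the quaternary carbon should therefore change earlier than the ring closure. The forecaster judged that the small ring in the product is not paid for by the new ester, so the saddle point should sit late. It argued that a strong bond between two carbons must be cut with little electronic help, so the climb was expected to be high. With acyl transfer expected to be finished ahead of ring closure, the forecaster pictured two stages over a single saddle point.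

Two conventions have to be fixed ahead of any number. On the energies, energies are given in electronic energy at B3LYP-D3(BJ)/def2-SVP in the gas phase, unless something else is named, and a barrier is counted from the minimum at the reactant end of the path. On the bonds, by bond order is meant the Wiberg bond order in the IAO basis.

Where do the four atoms stand at the start of the stretch that matters, and what has been paid by then? In the calculation, 3% into the stretch of the path in which the bonds change, the electronic energy at B3LYP-D3(BJ)/def2-SVP in the gas phase stands at 31.4 kcal/mol above the minimum at the reactant end of the path; C4-C1 is 2.21 Å long (bond order 0.02), C2-O9 is 2.19 Å long (0.08), C4-C2 is 1.75 Å long (0.82).

What is there to look at next? The same three distances at the far end of the stretch, and the energy there. At that end, 99% into that stretch the energy stands at 54.8 kcal/mol; C4-C1 is 1.53 Å long (bond order 0.87), C2-O9 is 1.39 Å long (0.97), C4-C2 is 2.65 Å long (0.00).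

Where does each bond cross the midpoint of its own change? C4-C2 reaches half of its change at 47% of the stretch of the path in which the bonds change. C2-O9 reaches half of its change at 49% of that stretch. C4-C1 reaches half of its change at 64% of that stretch. Does that fix a sequence? As to the sequence of cleavage and ring closure, the blind forecast that C4-C2 would change before C4-C1 along the path has the numbers leaning its way: they put C4-C2 ahead, though not by enough on every measure for a firm call. The guess that C4-C2 could lengthen only once the C2-O9 contact was largely in place does not hold: these bonds cross their midpoints almost together.

Do the changes come in separate episodes? The forecast that the path would run in two stages does not hold: along the path the bonds change in one stage.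

Where on this stretch is the top? The computed path says that the transition state lies at 58% of the stretch of the path in which the bonds change. On its character: the blind forecast that the transition state would be late does not hold: judged by how far the bond changes have come, the transition state is central.

How high is the top? The path itself has a barrier in electronic energy above the minimum at the reactant end of the path at B3LYP-D3(BJ)/def2-SVP in the gas phase that comes to 80.4 kcal/mol. A single-point check on the same geometries yields a barrier in electronic energy above the minimum at the reactant end of the path at ωB97M-V/def2-TZVP//B3LYP-D3(BJ)/def2-SVP in the gas phase that comes to 81.2 kcal/mol. For the height, the blind forecast of 46.0 kcal/mol for the barrier in electronic energy above the minimum at the reactant end of the path at B3LYP-D3(BJ)/def2-SVP in the gas phase lies 34.4 kcal/mol under the calculated value.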